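Start with the two molecules as drawn, `Clc1ccc([N:8]=[N+:2]=[N-:6])cc1` and `CC(=O)O[CH:5]=[CH2:9]`. The chlorine-bearing molecule has a chain of three nitrogen atoms on a benzene ring, with the chlorine para to the chain. N8 bears that ring, N2 stands in the middle of the chain, and N6 is the terminal atom, with no group on it. The other molecule has a carbon-carbon double bond between C5 and C9. C5 bears a hydrogen and the oxygen of an acetate group, while C9 is a methylene end with two hydrogens.

The two ends of the nitrogen chain can pair with the two carbon atoms in two ways. In one, the substituted carbon goes to the substituted nitrogen: `Clc1ccc([N:8]=[N+:2]=[N-:6])cc1.CC(=O)O[CH:5]=[CH2:9]>>CC(=O)O[C@H:5]1[N:8](c2ccc(Cl)cc2)[N:2]=[N:6][CH2:9]1`. Here N8-C5 forms and N6-C9 forms, and the product is `CC(=O)O[C@@H]1CN=NN1c1ccc(Cl)cc1`. In the other, the substituted carbon goes to the terminal nitrogen: `Clc1ccc([N:8]=[N+:2]=[N-:6])cc1.CC(=O)O[CH:5]=[CH2:9]>>CC(=O)O[C@@H:5]1[N:6]=[N:2][N:8](c2ccc(Cl)cc2)[CH2:9]1`. Here N8-C9 forms and N6-C5 forms, and the product is `CC(=O)O[C@H:5]1[CH2:9][N:8](c2ccc(Cl)cc2)[N:2]=[N:6]1`. Each product holds a ring of five atoms. In each product C5-C9 drops to a single bond and N8-N2 drops to a single bond.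

Three things stay open. How far have the new bonds come at each transition state? How high does each barrier stand? And what charges do the reacting atoms carry on the two paths?

Take the new bonds. At each transition state the reacting atoms form a ring of five atoms. The charges are IAO charges and the bond orders are of Wiberg's kind, in the IAO basis, at B3LYP-D3(BJ)/def2-SVP. Look at the two pairings in turn. N8-C5 has made 29% of its change in bond order at the transition state of the substituted carbon at substituted nitrogen path, and N6-C9 has made 41% of its change in bond order. N8-C9 has made 35% of its change in bond order at the transition state of the substituted carbon at terminal nitrogen path, and N6-C5 has made 36% of its change in bond order.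

Where do the two saddle points stand on the way from the starting molecules to the products? The transition state is early in both paths.

How high are the two barriers? Here the level is ωB97M-V/def2-TZVP//B3LYP-D3(BJ)/def2-SVP in the gas phase, energies are told in electronic energy and a barrier is measured from the separated molecules, save where something else is named. Set side by side in the calculation, from the substituted carbon at terminal nitrogen path to the substituted carbon at substituted nitrogen path the barrier in electronic energy above the separated molecules at ωB97M-V/def2-TZVP//B3LYP-D3(BJ)/def2-SVP in the gas phase goes down by 4.7 kcal/mol, from 21.4 kcal/mol to 16.7 kcal/mol. The substituted carbon at substituted nitrogen path is favoured over the substituted carbon at terminal nitrogen path, of the paths computed.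

And the products of each path, against the starting molecules? The reaction energy in electronic energy between the separate, relaxed molecules of the two sides at ωB97M-V/def2-TZVP//B3LYP-D3(BJ)/def2-SVP in the gas phase on the substituted carbon at substituted nitrogen path, -34.8 kcal/mol, is lower than that on the substituted carbon at terminal nitrogen path, -30.8 kcal/mol.

How far does the gap between the barriers hang on the method used for the energies? The barrier in electronic energy above the separated molecules at B3LYP-D3(BJ)/def2-SVP in the gas phase on the substituted carbon at terminal nitrogen path, 15.3 kcal/mol, is higher than that on the substituted carbon at substituted nitrogen path, 10.3 kcal/mol.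

Now the charges at the two saddle points, atom by atom. Begin with the nitrogen atom that bears the benzene ring. The charge on N8 at the transition state of the substituted carbon at terminal nitrogen path, -0.16 e, is more positive than that at the transition state of the substituted carbon at substituted nitrogen path, -0.21 e. The next atom to ask about is the terminal nitrogen. The charge on N6 at the transition state of the substituted carbon at substituted nitrogen path, -0.14 e, is more positive than that at the transition state of the substituted carbon at terminal nitrogen path, -0.17 e. The two carbon ends carry charges of their own. One saddle point shows a charge of 0.08 e on C5 at the transition state of the substituted carbon at substituted nitrogen path and a charge of -0.31 e on C9. The other shows a charge of 0.04 e on C5 at the transition state of the substituted carbon at terminal nitrogen path and a charge of -0.27 e on C9.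

Does the charge on N8 go along with the barrier in this pair?

In this pair the lower barrier in electronic energy above the separated molecules at ωB97M-V/def2-TZVP//B3LYP-D3(BJ)/def2-SVP in the gas phase goes with the more negative charge on N8 at the transition state.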